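How high is the barrier when these two molecules close a ring, and how far does it differ from one surrounding to another?

Start with the drawing: `Cl[C:9]#[N+:5][N-:2]c1ccccc1.O=C(C(F)(F)F)[CH:4]=[CH2:6]>>O=C(C(F)(F)F)[C@@H:4]1[N:2](c2ccccc2)[N:5]=[C:9](Cl)[CH2:6]1`. The left-hand molecule is a chain of three atoms. C9 at one end bears a chlorine and is triply bonded to N5, the middle atom, which carries a formal plus charge. N2 at the other end carries a formal minus charge and bears a phenyl ring. The right-hand molecule is a vinyl ketone. Its carbonyl carbon bears a trifluoromethyl group and is bonded to C4, the inner alkene carbon, which holds one hydrogen. C6 is the outer alkene carbon, a methylene end.

Now read across the arrow. The chain has two ends, C9 and N2, and the alkene has two ends, C4 and C6. In the product N2 is joined to C4 and C9 to C6, so the nitrogen with the phenyl ring sits next to the carbon with the ketone, and the carbon with the chlorine is bonded to the methylene end. Two bonds form, C9-C6 and N2-C4, in the same step, and C6-C4 drops to a single bond. In the drawn product C4, N2, N5, C9 and C6 make up a ring of five atoms, with a double bond between N5 and C9. The chlorine, the phenyl ring and the trifluoromethyl ketone stay on the atoms that held them, and every atom of both molecules ends up in the product. C4 is a stereocentre in the product, bearing hydrogen, N2, C6 and the ketone.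

At the saddle point of this step, the ketone's carbonyl group is s-trans to the reacting C6-C4 double bond. How high does that saddle point stand?

Each number in a solvent rests on single points at the gas-phase geometries, in electronic energy at B3LYP-D3(BJ)/def2-SVP, and is set against the gas phase; the barrier is counted from the complex of the two partners; up to 0.5 kcal/mol counts as about the same. For this step the calculation finds a barrier of 0.5 kcal/mol in the gas phase. In the conductor-like model acetonitrile lowers the barrier by 0.1 kcal/mol and toluene leaves it unchanged to the tenth of a kcal/mol: both count as about the same as in the gas phase. In SMD acetonitrile lowers the barrier by 0.1 kcal/mol and toluene leaves it unchanged to the tenth of a kcal/mol: both count as about the same as in the gas phase. For each solvent the two continuum models, the conductor-like one and SMD, give barriers within 0.5 kcal/mol of each other. By charge is meant the IAO charge. As drawn, the labelled atoms are C9 with its chlorine, the middle nitrogen N5, N2 with its phenyl ring, and the alkene carbons C4 and C6; at them C9-C6 and N2-C4 form and C6-C4 drops to a single bond. The labelled atoms bear about as much charge, whatever its sign, at the transition state as at the reactant end of the path. Take 100 steps computed alike whose labelled atoms bear about as much charge, signs aside, at the transition state: acetonitrile in the conductor-like model lowers the barrier in 51 of them, leaves it about the same in 33 and raises it in 16; this step is among the 33 with about the same barrier; in SMD acetonitrile leaves this step's barrier about the same.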